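In `O=[C:2]=[CH:1]F.COCC[CH:7]=[O:5]>>COCC[C@@H:7]1[C@@H:1](F)[C:2](=O)[O:5]1`, C1-C7 forms, C2-O5 forms, and C1-C2 and C7-O5 each drop to a single bond. No bond breaks outright, and every atom of both molecules stays in the one molecule on the right.

The step drawn here, read from left to right, is a [2+2] cycloaddition of a ketene with a carbonyl compound to a beta-lactone.

What is the ketene? It is a short unit of two carbons and one oxygen joined by two double bonds, with C2 in the middle. C2 has a double bond to C1 on one side and a double bond to an unlabelled oxygen on the other, and it bears no hydrogen. C1 bears one hydrogen and one fluorine.

What is the carbonyl compound? It is an aldehyde. C7 bears one hydrogen, has a double bond to O5, and carries a chain of two methylene groups that ends in a methoxy group.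

Which atom of one molecule meets which atom of the other? The fluorine-bearing carbon C1 is joined to the aldehyde carbon C7. The central ketene carbon C2 is joined to the aldehyde oxygen O5. Each molecule brings one double bond into the change: the ketene brings C1-C2 and the aldehyde brings C7-O5. The double bond from C2 to the unlabelled oxygen stays as drawn, as do the bond to fluorine and the whole methoxy chain.

What is new in the product? A four-membered ring now runs through C7, C1, C2 and O5 and closes back on C7. On this ring, C1 bears the fluorine and a hydrogen, C2 bears the unlabelled oxygen as a carbonyl group, and C7 bears a hydrogen and the methoxy chain. C1 and C7 are stereocentres, each with the configuration as drawn.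

In this class two molecules meet at the saddle point; level, geometries and harmonic frequencies: B3LYP-D3(BJ)/def2-SVP; ideal gases, 298.15 K, 1 atm each; barriers count from the separated molecules. Added here are the changes in zero-point energy and thermal enthalpy and the entropy term, which is minus the temperature times the change in entropy. This reaction's barrier: 4.6 kcal/mol in electronic energy, 19.3 kcal/mol in free energy; the correction is +14.7 kcal/mol. Two molecules become one unit at the saddle point, so free motion turns into vibration: the entropy term alone comes to +13.4 kcal/mol. 380 reactions counted for the class: a median correction of +14.2 kcal/mol, four in five between +13.6 kcal/mol and +15.1 kcal/mol; here it lies inside that range. What to try on a further reaction of the class: add 14.2 kcal/mol, allow a margin of 0.9 kcal/mol; at least four cases in five stayed inside that. 4.6 kcal/mol plus 14.2 kcal/mol makes 18.8 kcal/mol; computed: 19.3 kcal/mol; the gap, 0.5 kcal/mol, lies inside the margin.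

How often such an estimate holds was counted on some computed cases of the class; for further cases it may hold less often.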